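As drawn in `Fc1cc(F)cc([N+:8]([CH-:1][CH:4]=[CH2:9])=[CH2:7])c1>>Fc1cc(F)cc([N:8]2[CH:1]=[CH:4][CH2:9][CH2:7]2)c1`, the nitrogen N8 carries a phenyl ring with two fluorine atoms, each meta to the carbon bound to N8. N8 has two further neighbours: C7, a methylene end joined to it by a double bond, and C1, which bears one hydrogen and a formal negative charge. Next to C1 stands a vinyl group, C4 bearing one hydrogen and C9 the terminal methylene, with a double bond between them. N8 bears a formal positive charge. The reactant is neutral overall, and C7, N8, C1, C4 and C9 make up an open chain of five atoms with methylene carbons at its two ends. The product is a neutral five-membered ring containing the nitrogen. In the one step drawn, C7-C9 forms between the two chain ends and closes that ring, each of them now a ring methylene. N8-C7 drops to a single bond, and C4-C9 drops to a single bond. C1-C4 rises to a double bond, which leaves C1 and C4 each with one hydrogen in the ring, and the formal charges on N8 and C1 are gone. For this reaction's class there is a card (a summary in numbers, counted over reactions of one class), made from 35 reactions that we computed ourselves; as drawn, each is a 1,5-electrocyclisation of a C-vinyl azomethine ylide; all of them start from an azomethine ylide with a CH2 end, a vinyl group as the only group on its other carbon and a carbon group other than methyl on nitrogen. Electronic energies throughout, at ωB97M-V/def2-TZVP//B3LYP-D3(BJ)/def2-SVP in the gas phase; barriers are measured from the minimum at the reactant end of the path. Half of the card's barriers lie under 8.1 kcal/mol, half over it; the middle eight tenths reach from 7.6 kcal/mol to 9.4 kcal/mol. How far the median of the others carries as an estimate, the members show: left out in turn and given it, they are missed by 0.8 kcal/mol on the mean; for 89% of them it lies within two kcal/mol. The card's estimate for this reaction, made without it, comes to 8.1 kcal/mol. This reaction's calculated barrier is 7.5 kcal/mol. Among the card's barriers this one lies at the lower edge of the span that holds eight of ten, within 0.1 kcal/mol of that end. The estimate missed by 0.6 kcal/mol, too high; that is smaller than the card's mean error of 0.8 kcal/mol. At the saddle point, C7-C9: between 2.46 Å and 2.52 Å in eight of ten of the card's reactions, 2.49 Å by the card's estimate, 2.51 Å in the calculation.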